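Let us put the step on the board and read it slowly: `O([C@@]([C@H]1N(C(CCS)=O)N=C(S1)C1CCCCC1)([O-:1])[NH2+:7]CCC)CC(F)(F)F.c1cc[c:5]([nH:6]c1)=[O:9]>>[C@]([OH:1])(OCC(F)(F)F)([NH:7]CCC)[C@H]1N(C(CCS)=O)N=C(S1)C1CCCCC1.[OH:9][c:5]1[n:6]cccc1`.

The forecaster thought of the pyridone as a partner that works on the substrate with both of its ends. It reasoned that N6-H6 would give H6 to O1 and that O9 would take H7 from N7.

We can read the rest off the drawing ourselves. N7 carries a positive charge and H7, and O1 carries a negative charge on the carbon bonded to N7. That same carbon bears a trifluoroethoxy group and a ring of five atoms with one sulfur and two nitrogens. The ring also carries a cyclohexyl group, and its side chain ends in a thiol. In the pyridone, N6 carries H6 and C5 carries O9. Two bonds form, O1-H6 and H7-O9, and two break, N7-H7 and N6-H6.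

The forecaster judged that the alkoxide would be a very strong base despite the trifluoroethoxy group and the ring on its carbon. It judged that the ammonium beside it would be a fairly strong acid. It reasoned that the pyridone would also gain from the change of tautomer. The forecaster assumed that the heavy atoms would move very little. It concluded that the free energy barrier should be easy to climb.

The forecaster reasoned that the alkoxide should pull first because it would be the strongest base present. That should leave N6-H6 the more stretched of the two breaking bonds at the saddle point. O9 should then draw H7 off N7. N7-H7 should be clearly stretched from its normal length, but it should be somewhat less advanced.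

The change drawn is a proton relay through 2-pyridone that turns a zwitterionic tetrahedral adduct into the neutral one.

Now we turn to the calculation and take the questions one at a time.

Behind geometries and energies stands a neural network potential named OrbMol v2.

One convention for everything on the board: gas-phase free energy (298 K, 1 atm, Grimme's treatment of low modes) is meant, counted from the reactant-side minimum; at the start of the path the molecules form one complex.

How large is the barrier, then? The computation finds a barrier of 1.5 kcal/mol. The blind forecast of 3.0 kcal/mol for the barrier lay 1.5 kcal/mol too high. Across the whole step we write down a -1.1 kcal/mol reaction energy, from start to end of the path, with the products still together as one complex. Just one starting arrangement and conformer of the partners was followed.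

Now the geometry, picture by picture. In the reactant we read N7-H7 at 1.04 Å in the path's first minimum and N6-H6 at 1.05 Å at the path's start.

Next we look at the two bonds that form. H7-O9 at the transition state, 1.48 Å, is longer than O1-H6, 1.15 Å. Over on the product side the board carries an O1-H6 distance of 0.99 Å at the path's end and H7-O9 at 1.00 Å in the path's last minimum.

For the next line on the board, GFN2-xTB yielded the Wiberg bond orders. The saddle point has a bond order of 0.50 for O1-H6 in the transition state and a bond order of 0.20 for H7-O9. On the bonds that break it has a bond order of 0.68 for N7-H7 and a bond order of 0.36 for N6-H6. For the pyridone we add a bond order of 1.38 for O9-C5.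

Back to lengths for the two bonds that break, nitrogen by nitrogen. On the substrate side the saddle point has N7-H7 at 1.10 Å at the transition state. The guess of 1.20 Å for N7-H7 came out 0.10 Å too long.

On the pyridone side we find N6-H6 measuring 1.35 Å in the transition structure. The guess of 1.30 Å for N6-H6 came out 0.05 Å too short. The potential imitates ωB97M-V/def2-TZVPD. A fit to DFT on related steps lowered the energy of the saddle point by three tenths of a kcal/mol. A hydrogen bond that is not drawn joins a hydrogen on nitrogen of the substrate to a carbonyl oxygen of the substrate at the start.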